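`CN[c:8]1o[n:4][c:6](C)[cH:1]1`

Which bonds have to be made and broken at C8, N4, C6 and C1 in the step `CN[c:8]1o[n:4][c:6](C)[cH:1]1>>CN[C:8]12O[N:4]1[C:6](C)=[CH:1]2`, and how high is its barrier?

Sorted by what happens to the bonds, this step stands with steps that start from one molecule, from two public data sets, recomputed at one level, in which likewise a carbon-nitrogen bond forms, an aromatic carbon-carbon bond becomes a double bond, an aromatic carbon-carbon bond becomes a single bond, an aromatic carbon-nitrogen bond becomes a single bond, an aromatic carbon-oxygen bond becomes a single bond and an aromatic nitrogen-oxygen bond becomes a single bond. The sorting looks at the changing bonds and at which of them share an atom, at nothing beyond in the molecule; the members hold up to 10 non-hydrogen atoms.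

C8-N4 is the one bond to be made, and none of the bonds named by these labels breaks as drawn. The reactant `CN[c:8]1[cH:1][c:6](C)[n:4]o1` is an isoxazole with five ring atoms, in the order C8, the ring oxygen, N4, C6 and C1. C8 lies between the ring oxygen and C1 and bears a methylamino group, whose nitrogen carries one hydrogen. N4 lies between the ring oxygen and C6 and bears no substituent. C6 bears a methyl group, and C1 bears one hydrogen. C8 and N4 are linked on one side through the oxygen alone and on the other through C1 and C6. In the same step, C8-C1 drops to a single bond, C6-C1 rises to a double bond and C6-N4 drops to a single bond. The product `CN[C:8]12[CH:1]=[C:6](C)[N:4]1O2` is an isomer of the reactant and is bicyclic: a three-membered ring of C8, the oxygen and N4 shares the new bond with a four-membered ring of C8, N4, C6 and C1. C8 now bears four single bonds, to the methylamino nitrogen, the oxygen, N4 and C1, and N4 bears three, to the oxygen, C8 and C6.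

One level throughout, B3LYP-D3(BJ)/def2-SVP, gas phase, geometries and harmonic frequencies included; in this class one molecule passes through the saddle point; each barrier is taken from the minimum at the reactant end of the path. At absolute zero the vibrations still hold energy, the zero-point energy; its change up to the saddle point corrects the electronic barrier. For this step the calculation gives 78.7 kcal/mol in electronic energy and 76.2 kcal/mol with zero-point energy: its correction is -2.5 kcal/mol. The class is counted over 32 steps: their median correction is -3.2 kcal/mol, and four in five of them fall between -3.6 kcal/mol and -2.5 kcal/mol; the step told here lies at the upper end of that range. To estimate a further step of this class, take 3.2 kcal/mol off its electronic barrier and expect to be within 0.7 kcal/mol, as for at least four in five counted steps. Checked on this step itself: 75.5 kcal/mol from the rule, 76.2 kcal/mol from the calculation, a distance of 0.7 kcal/mol, inside the margin.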